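Student: In this rearrangement, where along the path does the transition state lie, and do the two sigma bonds change together or one after the other?

Tutor: Start with what the drawing tells you. The reactant is `c1coc(/[CH:9]=[CH:6]/[CH2:2][O:4][C:5]#[N:8])c1` and the product is `c1coc([C@H:9]([N:8]=[C:5]=[O:4])[CH:6]=[CH2:2])c1`. C9 carries a furan ring, a ring of five atoms with one oxygen. C9 is doubly bonded to C6, and C6 is joined to the methylene carbon C2. C2 hangs on O4, which belongs to the cyanate group: O4 is singly bonded to C5, and C5 is triply bonded to N8. Count round from C9 through C6, C2, O4 and C5 to N8 and you have the six reacting atoms, which form a ring of six atoms at the transition state. In the product the nitrogen sits on C9, so N8-C9 forms. The oxygen has left the methylene carbon, so O4-C2 breaks. Around them the multiple bonds shift. C5-O4 rises to a double bond and C2-C6 rises to a double bond. N8-C5 goes from triple to double as drawn, and C6-C9 drops to a single bond. What remains is an isocyanate group on C9, next to a vinyl group.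

What would one expect from the structures alone? A forecaster who saw no numbers reasoned that cyanates of this kind should rearrange easily. It thought that the furan ring, being conjugated with the alkene, would add something to the cost of the climb. The forecaster pictured the allyl part carrying partial positive charge at the saddle point, and it expected the furan ring on C9 to support that charge. It concluded that the carbon-oxygen bond should stretch while the nitrogen-carbon bond would still be long. The forecaster assumed that the allyl part would never separate, so it expected a single saddle with no intermediate. The forecaster judged that the saddle point should sit in the middle of the path.

Now follow the path. Two conventions come before any number: the level is B3LYP-D3(BJ)/def2-SVP in the gas phase and the energies are given in electronic energy, unless something else is named; a barrier is counted from the minimum at the reactant end of the path. Also, the charges are IAO charges and the bond orders are of Wiberg's kind, in the IAO basis.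

Look at the two sigma bonds near the reactant end: at 2% of the stretch of the path in which the bonds change the electronic energy at B3LYP-D3(BJ)/def2-SVP in the gas phase is 5.8 kcal/mol above the minimum at the reactant end of the path, with N8-C9 at 2.82 Å (bond order 0.02), O4-C2 at 1.59 Å (0.74). The next thing to ask is where the top of the path stands. The calculation places it such that the transition state lies at 32% of the stretch of the path in which the bonds change. The height of that top is a barrier in electronic energy above the minimum at the reactant end of the path at B3LYP-D3(BJ)/def2-SVP in the gas phase that comes to 12.1 kcal/mol. Beside it stands the single-point value on the same geometry, a barrier in electronic energy above the minimum at the reactant end of the path at ωB97M-V/def2-TZVP//B3LYP-D3(BJ)/def2-SVP in the gas phase that comes to 17.7 kcal/mol. As for the height, the blind forecast of 23.0 kcal/mol for the barrier in electronic energy above the minimum at the reactant end of the path at B3LYP-D3(BJ)/def2-SVP in the gas phase came out 10.9 kcal/mol too high. On the place of the saddle point: the blind forecast that the transition state would be central does not hold: judged by how far the bond changes have come, the transition state is early.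

Then go to the product end and look at the same two bonds again: at 98% of the stretch of the path in which the bonds change the electronic energy at B3LYP-D3(BJ)/def2-SVP in the gas phase is 10.2 kcal/mol below the minimum at the reactant end of the path, with N8-C9 at 1.54 Å (bond order 0.86), O4-C2 at 2.86 Å (0.01).

That leaves your question about the sequence. The blind forecast that O4-C2 would change before N8-C9 along the path holds: along the path O4-C2 changes before N8-C9. And for the course of the path as a whole, the forecast that the path would run in one stage holds: along the path the bonds change in one stage.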